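Reading the partners off the drawing comes first: `[N-:7]=[N+:1]=[O:9]` and `C/[CH:8]=[CH:6]/C1OCCO1`. The first is a three-atom dipole, with N7 at one end under the formal minus charge, N1 in the middle under the formal plus charge, and O9 at the other end. In the second, the alkene carbons C8 and C6 each hold one hydrogen and stand trans across their double bond. C8 bears a methyl group. C6 bears the carbon of a cyclic acetal, and the two acetal oxygens sit on that carbon, one atom away from C6.

The two ends of the dipole differ, and so do the two alkene carbons, which leaves two ways to join them. Path 1 is drawn as `[N-:7]=[N+:1]=[O:9].C/[CH:8]=[CH:6]/C1OCCO1>>C[C@H:8]1[O:9][N:1]=[N:7][C@@H:6]1C1OCCO1`: O9-C8 forms and N7-C6 forms, and the product is `C[C@H:8]1[O:9][N:1]=[N:7][C@@H:6]1C1OCCO1`. On path 2, O9-C6 forms and N7-C8 forms, and the product is `C[C@@H:8]1[N:7]=[N:1][O:9][C@H:6]1C1OCCO1`. Either way two bonds form and a ring closes through O9, N1, N7 and both alkene carbons. On path 1, C8-C6 and O9-N1 each drop to a single bond, and on path 2, C6-C8 and O9-N1 do the same.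

Which pairing should come out ahead? The forecaster reasoned that the methyl group would polarise the alkene and leave the larger filled-orbital amplitude on C6. The forecaster argued that the acetal group would reinforce that sense of polarisation. The forecaster assumed that the dipole would be weak and electron-poor, with the alkene's filled orbital and the dipole's empty orbital as the governing pair. That empty orbital should have its largest lobe on N7. Matching large lobe to large lobe would then put N7 onto C6 and O9 onto C8. The forecaster expected that path 1 would have the lower barrier. The forecaster thought that weakly differentiating substituents and a dipole without strong bias would keep the gap between the two barriers limited but real.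

Unless the sentence names something else, read every energy as electronic energy at ωB97M-V/def2-TZVP on geometries from B3LYP-D3(BJ)/def2-SVP in the gas phase and every barrier as measured from the separated molecules. On the direction, the blind forecast that path 1 would have the lower barrier holds: the barrier in electronic energy above the separated molecules at ωB97M-V/def2-TZVP//B3LYP-D3(BJ)/def2-SVP in the gas phase on path 1, 27.4 kcal/mol, is lower than that on path 2, 28.6 kcal/mol. Now the size of the separation. The blind forecast of 2.0 kcal/mol for the gap by which path 1 would lie below the other, both barriers taken in electronic energy above the separated molecules at ωB97M-V/def2-TZVP//B3LYP-D3(BJ)/def2-SVP in the gas phase, came out 0.8 kcal/mol too large, which counts as a hit. Side by side, the barrier in electronic energy above the separated molecules at ωB97M-V/def2-TZVP//B3LYP-D3(BJ)/def2-SVP in the gas phase of path 2 lies 1.2 kcal/mol above that of path 1, and path 1 is favoured over path 2, of the paths computed.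

Next, what the two saddle points look like. At each transition state the reacting atoms form a ring of five atoms. The bond orders are of Wiberg's kind, in the IAO basis, at B3LYP-D3(BJ)/def2-SVP. Taking path 1, O9-C8 has made 34% of its change in bond order at the transition state of path 1, and N7-C6 has made 43% of its change in bond order. Turning to the other fork, O9-C6 has made 35% of its change in bond order at the transition state of path 2, and N7-C8 has made 44% of its change in bond order. For position along the way, the transition state is early in both paths. Comparing the two bond pictures, the two paths are about the same in the mean share of their change in bond order that the two forming bonds have made and the synchronicity, all at the transition state.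

The products come next. The reaction energy in electronic energy between the separate, relaxed molecules of the two sides at ωB97M-V/def2-TZVP//B3LYP-D3(BJ)/def2-SVP in the gas phase on path 1, -15.0 kcal/mol, and that on path 2, -15.2 kcal/mol, are about the same. One more pair of barriers to keep in these notes: the barrier in electronic energy above the separated molecules at B3LYP-D3(BJ)/def2-SVP in the gas phase on path 2, 23.4 kcal/mol, is higher than that on path 1, 22.2 kcal/mol.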